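The bonds that have to be made and broken carry their atom labels in the reaction as drawn: `[BH3-:1][NH3+:7].c1ccc(/[N:4]=[CH:3]/c2ccco2)cc1>>[BH2:1][NH2:7].c1ccc([NH:4][CH2:3]c2ccco2)cc1`. As drawn, from left to right, this step is a transfer of two hydrogens from an amine borane to an imine. The left side holds two molecules. The amine borane `[BH3-:1][NH3+:7]` has a single bond between B1 and N7. B1 bears three hydrogens, H1 among them, and a formal negative charge; N7 bears three hydrogens, H7 among them, and a formal positive charge. The imine `[CH:3](=[N:4]\c1ccccc1)/c1ccco1` has a double bond between C3 and N4. C3 bears one hydrogen and a furan ring, joined through the ring carbon next to the ring oxygen, and N4 bears a phenyl ring. The furan ring has five ring atoms, and the phenyl ring has six. The right side holds `[BH2:1][NH2:7]`, in which B1 and N7 each bear two hydrogens and neither carries a formal charge, and the amine `c1ccc([NH:4][CH2:3]c2ccco2)cc1`. H7 passes from N7 to N4: H7-N7 breaks and H7-N4 forms. H1 passes from B1 to C3: B1-H1 breaks and H1-C3 forms. C3-N4 drops to a single bond. In the product amine, N4 bears the former H7, the phenyl ring and C3, while C3 bears the former H1, the hydrogen it already had in the imine, and the furan ring. The energies are electronic, in the gas phase; a reaction energy is the difference between the separate, relaxed molecules of the two sides; one set of geometries, optimised at B3LYP-D3(BJ)/def2-SVP, serves both levels. From B3LYP-D3(BJ)/def2-SVP to B3LYP-D3(BJ)/def2-TZVP this step's reaction energy goes from -26.3 kcal/mol to -25.3 kcal/mol; that is a shift of +1.0 kcal/mol. In this class, with 127 steps counted, the median shift is +1.1 kcal/mol and eight of ten fall between +0.5 kcal/mol and +1.8 kcal/mol; this step is among those counted and lies inside that span. For a further step of this class, add 1.1 kcal/mol to the value at B3LYP-D3(BJ)/def2-SVP, and the result estimates its reaction energy at B3LYP-D3(BJ)/def2-TZVP; the margin is 0.7 kcal/mol (how far the span above reaches from its median); such a margin covers the move from one level to the other and says nothing of the error left at the second. Applied to this step, the rule turns -26.3 kcal/mol into -25.2 kcal/mol (plus 1.1 kcal/mol); the calculation at B3LYP-D3(BJ)/def2-TZVP has -25.3 kcal/mol; the difference, 0.1 kcal/mol, is inside the margin.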